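`C/[C:2](=[N:1]\N)[CH:5]=[C:3]=O`

I start with the ring. Four atoms take part: N1, C2, C5 and C3. In the reactant `C/[C:2](=[N:1]\N)[CH:5]=[C:3]=O` three links of that ring are already drawn. N1 is double-bonded to C2. C2 is single-bonded to C5. C5 is double-bonded to C3, and C3 carries a second double bond, to oxygen. The fourth link is missing. N1 and C3 are the two ends of the chain.

Now the product, `C[C:2]1=[CH:5][C:3](=O)[N:1]1N`. The ring is closed. N1-C3 forms. That is the only new bond. I go round the remaining links. C5-C3 drops to a single bond. C2-C5 rises to a double bond. C2-N1 drops to a single bond. The oxygen stays double-bonded to C3. The amino group stays on N1 and the methyl group stays on C2. So I have four bonds to keep in mind, all inside a ring of four atoms.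

What do I want to know? How does the path run, in one go or with a stop? Where on it does the transition state lie? How high is the top? And where do N1 and C3 stand at the two ends of the stretch in which the bonds change?

I need conventions before I take any number. On energies, the level is B3LYP-D3(BJ)/def2-SVP in the gas phase and the energies are given in electronic energy, unless something else is named; a barrier is counted from the minimum at the reactant end of the path. On bonding, the bond orders are of Wiberg's kind, in the IAO basis.

I take the shape of the path as my opening question. The calculation finds that the path runs in one stage. Good. I have a single top to locate.

I walk in from the reactant end. The thing to watch is the gap between N1 and C3. The calculation gives this point: 24% into the stretch of the path in which the bonds change, the electronic energy at B3LYP-D3(BJ)/def2-SVP in the gas phase stands at 11.6 kcal/mol above the minimum at the reactant end of the path; N1-C3 is 2.20 Å long (bond order 0.20).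

Next I want the top itself. Where is it? According to the calculation, the transition state comes at 54% of the stretch of the path in which the bonds change. What does that say about its character? By the calculation, judged by how far the bond changes have come, the transition state is central. And the new bond itself? The calculation finds that N1-C3 reaches half of its change at 54% of the stretch of the path in which the bonds change.

Now the height. The calculation gives a barrier of 16.2 kcal/mol in electronic energy above the minimum at the reactant end of the path at B3LYP-D3(BJ)/def2-SVP in the gas phase. I set the second level right beside it, where the calculation gives a barrier of 17.0 kcal/mol in electronic energy above the minimum at the reactant end of the path at ωB97M-V/def2-TZVP//B3LYP-D3(BJ)/def2-SVP in the gas phase.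

I go over the top and on to the product end. The same pair of atoms is the thing to look at. How long is the bond there, and what is its order? What is the energy there? The calculation gives the point at the end of the stretch: 99% into the stretch of the path in which the bonds change, the electronic energy at B3LYP-D3(BJ)/def2-SVP in the gas phase stands at 10.6 kcal/mol above the minimum at the reactant end of the path; N1-C3 is 1.52 Å long (bond order 0.85).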